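Start with the groups on the drawn scheme. In the ylide `C/[N+:2]([CH2-:6])=[CH:9]/C#N`, N2 carries a methyl group and a formal positive charge, C6 is a methylene end with the formal negative charge, and C9 carries a cyano group and one hydrogen. Its partner is acrylamide, `NC(=O)[CH:3]=[CH2:4]`, with a carbamoyl group on C3 and two hydrogens on the end carbon C4. The product drawn for them is `C[N:2]1[CH2:6][C@@H:3](C(N)=O)[CH2:4][C@@H:9]1C#N`. As drawn, from left to right, this step is a 1,3-dipolar cycloaddition of an azomethine ylide to an alkene.

C9 bonds to C4 and C6 bonds to C3, two new bonds on the product side. No bond is gone outright. C4-C3 drops to a single bond, and the double bond from nitrogen to the cyano-bearing carbon becomes a single bond as well. The new ring has five atoms, N2, C6, C3, C4 and C9, and the product is a pyrrolidine. The formal charges of the ylide are gone, and the ring nitrogen is a neutral amine with three carbon neighbours. The carbamoyl group stands on ring carbon C3 and the cyano group on ring carbon C9, with the methylene C4 between them. C3 and C9 are both drawn with a defined configuration.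

Electronic energies in the gas phase are used throughout; a reaction energy is the difference between the separate, relaxed molecules of the two sides; only the level of the energy changes: the geometries are those of B3LYP-D3(BJ)/def2-SVP. At B3LYP-D3(BJ)/def2-SVP this step's reaction energy is -56.6 kcal/mol; at B3LYP-D3(BJ)/def2-TZVP it is -49.8 kcal/mol: a shift of +6.8 kcal/mol. Within the class, over 449 counted steps, the median shift is +6.7 kcal/mol, with eight of ten between +5.9 kcal/mol and +8.0 kcal/mol; this step is among those counted and lies inside that span. On a further step of the class, the estimate of the reaction energy at B3LYP-D3(BJ)/def2-TZVP is the value at B3LYP-D3(BJ)/def2-SVP plus 6.7 kcal/mol, allowing 1.3 kcal/mol (how far the span above reaches from its median); the margin tells how well the one level can stand in for the other in this class, not how accurate either is. This step by the rule: -56.6 kcal/mol plus 6.7 kcal/mol comes to -49.9 kcal/mol, where B3LYP-D3(BJ)/def2-TZVP gives -49.8 kcal/mol, 0.1 kcal/mol away, inside the margin. B3LYP-D3(BJ)/def2-TZVP puts this step's reaction energy too high: on the same geometries ωB97M-V/def2-TZVP gives -63.2 kcal/mol.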